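The question is which bonds change in the step `C/[N:4]=[CH:8]/[C:2](C(F)F)=[N+:6]=[N-:3]>>C[n:4]1[cH:8][c:2](C(F)F)[n:6][n:3]1`, and how high the barrier to this ring closure is.

One bond has to be made, N4-N3, and no bond breaks outright. With the ring in its Kekulé form, three further bonds change their order: N4-C8 and C2-N6 drop to single bonds and C8-C2 gains double-bond character. N6-N3 stays double in that form, but gives up computed bond order.

Five atoms carry these changes, and the reactant strings them into an open chain. N4 bears the methyl group and is doubly bonded to C8. C8 bears one hydrogen and is singly bonded to C2. C2 bears the difluoromethyl group and is doubly bonded to N6, and N6 is doubly bonded to the terminal N3. This end of the chain is a diazo unit, with a formal positive charge on N6 and a formal negative charge on N3. The other end is an imine unit. The two ends of the chain are N4 and N3, and these are the atoms that have to meet.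

Counting neighbours gives the same answer. N3 has one neighbour in the reactant, N6, and two in the product, N6 and N4. N4 has two neighbours in the reactant, the methyl carbon and C8, and three in the product, where N3 joins them. C8, C2 and N6 keep the same neighbours on both sides of the arrow.

Every atom of the reactant is found in the product, so the step is an isomerisation: nothing enters and nothing leaves. The product is a five-membered ring of three nitrogens and two carbons, a triazole, and no atom in it bears a formal charge. Its ring runs N4, C8, C2, N6, N3 and back to N4. The methyl group stays on N4 and the difluoromethyl group stays on C2, while N6 and N3 carry no substituent.

Each number in a solvent rests on single points at the gas-phase geometries, in electronic energy at B3LYP-D3(BJ)/def2-SVP, and is set against the gas phase; the barrier is counted from the minimum at the reactant end of the path; up to 0.5 kcal/mol counts as about the same. For this ring closure the calculation finds a barrier of 6.3 kcal/mol in the gas phase. In the conductor-like model acetonitrile raises the barrier by 0.5 kcal/mol and toluene raises it by 0.3 kcal/mol: both count as about the same as in the gas phase. In SMD acetonitrile lowers the barrier by 0.2 kcal/mol and toluene lowers it by 0.5 kcal/mol: both count as about the same as in the gas phase. Between the conductor-like model and SMD the barrier differs most for toluene: by 0.8 kcal/mol, SMD's being the lower. The charges are IAO charges. The labelled atoms are the five of the chain as drawn, N4, C8, C2, N6 and N3, and at them N4-N3 forms, N4-C8 and C2-N6 drop to single bonds, C8-C2 gains double-bond character and N6-N3 gives up computed bond order. The labelled atoms bear 0.19 e less charge, whatever its sign, at the transition state than at the reactant end of the path. In every 100 steps computed alike whose labelled atoms bear over 0.10 e less charge, signs aside, at the transition state, acetonitrile in the conductor-like model lowers the barrier in 30, raises it in 35 and leaves it about the same in 35: this step belongs to the 35 with about the same barrier; in SMD acetonitrile leaves this step's barrier about the same.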